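What happens in `COC[C@@H:1]([C:6](C)=[O:3])[SiH:5](C)C>>COC/[CH:1]=[C:6](/C)[O:3][SiH:5](C)C`, and how high is its barrier?

Let us start with the bonds that have to change: Si5-O3 has to be made and Si5-C1 has to be broken. The step drawn here, read from left to right, is a 1,3-shift of a silyl group from carbon to oxygen. In the reactant, C1 is a stereocentre with four different neighbours: one hydrogen, a methoxymethyl group, the silicon atom Si5 and the carbonyl carbon C6. C6 bears a methyl group and is double-bonded to O3, so the molecule is a ketone with silicon on the carbon next to the carbonyl. Si5 carries two methyl groups and one hydrogen. The product is a silyl enol ether. Its silicon is bonded to O3, C1-C6 rises to a double bond, and C6-O3 drops to a single bond. C1 now bears its hydrogen and the methoxymethyl group and is no longer a stereocentre, while C6 bears the methyl group and O3. The double bond is drawn with the methoxymethyl group on the side opposite the methyl group on C6.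

Barriers from the reactant at its lowest located minimum, in electronic energy, in the gas phase, on geometries optimised at B3LYP-D3(BJ)/def2-SVP. 36.7 kcal/mol at B3LYP-D3(BJ)/def2-SVP, 32.8 kcal/mol at ωB97M-V/def2-TZVP: this step's barrier moves by -3.9 kcal/mol between the two. For that change the class's median is -3.5 kcal/mol over 169 steps computed alike; eight of ten lie between -4.1 kcal/mol and -2.6 kcal/mol; this step lies inside that span. What carries over to a next step computed alike is the barrier at B3LYP-D3(BJ)/def2-SVP plus the class's median, with an allowance of 0.9 kcal/mol, as an estimate of the barrier at ωB97M-V/def2-TZVP: the sum lay that near in eight of ten or more of the steps counted. If nothing is added, this step's barrier at B3LYP-D3(BJ)/def2-SVP is 3.9 kcal/mol off the one at ωB97M-V/def2-TZVP; the class's median added gives a sum of 33.2 kcal/mol, 0.4 kcal/mol away: within the allowance. This step is not among the 169 steps counted.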